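On seeing the structures, the forecaster thought of a ring closure between a four-carbon chain and one double bond of a six-membered ring. The labels fix the parts: partner A is `[CH2:9]=[CH:8]/[CH:2]=[CH:3]/Br`, which bears C2, C3, C8 and C9, and partner B is `O=C1[CH:1]=[CH:6]C(=O)C(F)=C1`, which bears C1 and C6. As drawn, `Br/[CH:3]=[CH:2]/[CH:8]=[CH2:9]` carries bromine on C3 and ends in a methylene group at C9, while in `O=C1C=C(F)C(=O)[CH:6]=[CH:1]1` the atoms C1 and C6 each stand next to a carbonyl carbon and the fluorine sits on the other double bond of the ring. Two bonds form, C9-C1 and C3-C6. C8-C2 rises to a double bond, and C9-C8, C2-C3 and C1-C6 each drop to a single bond. The product is `O=C1C(F)=CC(=O)[C@@H]2CC=C[C@H](Br)[C@H]12`, and the reacting atoms form a ring of six atoms at an endo transition state.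

The forecaster reasoned that partner B would pull electron density out of partner A, with the two carbonyl groups and the fluorine all thought to draw in the same direction. It reasoned that the two ends of partner A should not behave alike. The bromine-bearing C3 was pictured as the reluctant terminus, so that its contact to C6 should stay long at the saddle point. The methylene end C9 was expected to be the readier nucleophile, and its contact to C1 should therefore be the shorter of the two. Both distances were expected to lie beyond the lengths of finished bonds. The forecaster concluded that the transition state would be central, with the double bond of partner B expected to be weakened while the new bonds would remain incomplete. For the barrier, the forecaster judged the electronic part to be easy. It expected a penalty for bringing two molecules together and for holding the chain in its bent form, and it thought that bromine would add no help.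

The geometry comes before any energy. The optimised saddle point has a single imaginary frequency of 431i cm-1, and the path has a single stage. At the methylene end it shows a C9-C1 distance of 2.06 Å at the transition state; the forecast of 2.15 Å for C9-C1 was 0.09 Å too long, which counts as a hit. This contact ends as a C9-C1 distance of 1.53 Å at the product end of the path. At the bromine-bearing end the structure has a C3-C6 distance of 2.41 Å at the transition state. The forecast of 2.40 Å for C3-C6 was 0.01 Å too short, which counts as a hit. That contact ends as a C3-C6 distance of 1.54 Å at the product end of the path. In the motion across the saddle point, C9-C1 makes up 68% of the stretching of the two forming bonds in the imaginary mode.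

How far the bonds have changed is a matter of bond orders and charges, and here the charges are IAO charges and the bond orders are of Wiberg's kind, in the IAO basis, at B3LYP-D3(BJ)/def2-SVP. For the two new contacts, the bond order of C9-C1 at the transition state, 0.46, is larger than that of C3-C6, 0.27. Within the carbon frame the calculation finds C8-C2 with a bond order of 1.42 at the transition state, C9-C8 with a bond order of 1.39 and C2-C3 with a bond order of 1.46. The double bond of the ring partner appears as C1-C6 with a bond order of 1.38. Between the two molecules, partner A has given up 0.19 e of charge at the transition state. Counted against the product, C9-C1 has covered 45% of the way to its product bond order at the transition state, and C3-C6 has covered 27% of the way to its product bond order. For the pair, the two forming bonds have made 36% of their change in bond order on average, with a synchronicity of 0.75 at the transition state. On the position along the path, the blind forecast that the transition state would be central does not hold: the transition state is early.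

The energies remain, and a convention is needed for them: energies are given in free energy (harmonic, 1 atm) at ωB97M-V/def2-TZVP//B3LYP-D3(BJ)/def2-SVP in the gas phase, unless something else is named, and a barrier is counted from the separated molecules. The closure of the ring comes with a reaction energy of -25.2 kcal/mol in free energy (harmonic, 1 atm) between the separate, relaxed molecules of the two sides at ωB97M-V/def2-TZVP//B3LYP-D3(BJ)/def2-SVP in the gas phase. The way to the saddle point costs a barrier in free energy (harmonic, 1 atm) above the separated molecules at ωB97M-V/def2-TZVP//B3LYP-D3(BJ)/def2-SVP in the gas phase that comes to 29.3 kcal/mol. Against this value, the blind forecast of 27.0 kcal/mol for the barrier in free energy (harmonic, 1 atm) above the separated molecules at ωB97M-V/def2-TZVP//B3LYP-D3(BJ)/def2-SVP in the gas phase was 2.3 kcal/mol too low.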